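`[CH:6]#[N+:5][O-:7].CC(C)(C)[C:9]#[CH:8]>>CC(C)(C)[c:9]1[o:7][n:5][cH:6][cH:8]1`

`Cl[C:6]#[N+:5][O-:7].CC(C)(C)[C:9]#[CH:8]>>CC(C)(C)[c:9]1[o:7][n:5][c:6](Cl)[cH:8]1`

One class holds both reactions shown: taken from left to right as drawn, either one is a 1,3-dipolar cycloaddition of a nitrile oxide to an alkyne.

One atom separates the two reactions: the hydrogen member carries hydrogen on C6 of the nitrile oxide, and the chloro member carries chlorine there. On the left-hand side of each reaction stand two molecules. One is the nitrile oxide, a chain of C6, N5 and O7, with C6 triply bonded to N5, a formal positive charge on N5 and a formal negative charge on O7. The other is an alkyne, with C8 and C9 joined by a triple bond, a hydrogen on C8 and a tert-butyl group on C9. On the right-hand side stands one molecule, a five-membered ring of O7, N5, C6, C8 and C9, with no formal charges. Two bonds are new on the right-hand side, C6-C8 and O7-C9, and these close the ring. No bond between two atoms is gone: C6-N5 and C8-C9 are triple on the left-hand side and double in the ring as drawn. In both members the changed group stands directly on C6, an atom whose bonds change: on the left-hand side at the end of the chain, bonded to N5, and on the right-hand side on the ring carbon between N5 and C8, which is one end of the new C6-C8 bond.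

The same structures, those optimised at B3LYP-D3(BJ)/def2-SVP, are used at both levels; a difference of 1.0 kcal/mol or less is too close to call; above that, the lower reaction energy is the more negative or less positive one; neither the kind of energy nor the medium changes: each number is an electronic reaction energy in the gas phase; for both members the reaction energy is taken between the separate, relaxed molecules of the two sides, right-hand side less left-hand side.

At B3LYP-D3(BJ)/def2-SVP the reaction energy of the hydrogen member is -84.1 kcal/mol and that of the chloro member -93.5 kcal/mol; the chloro member's reaction energy is the lower of the two, by 9.4 kcal/mol.

At ωB97M-V/def2-TZVP, -86.6 kcal/mol is computed as the reaction energy of the hydrogen member, -97.4 kcal/mol as that of the chloro member; the two differ by 10.8 kcal/mol, with the chloro member the lower.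

Subtracting the hydrogen member's reaction energy from the chloro member's gives the energy of a formal exchange: the chloro member's reaction forwards, the hydrogen member's backwards.

The step from B3LYP-D3(BJ)/def2-SVP to ωB97M-V/def2-TZVP changes the reaction energy of the hydrogen member by -2.5 kcal/mol and that of the chloro member by -3.9 kcal/mol; the difference was -9.4 kcal/mol and becomes -10.8 kcal/mol: a change of 1.4 kcal/mol.

For 245 counted pairs from 172 reactions of the class, signs aside, the median is 3.2 kcal/mol for a reaction energy's shift and 0.5 kcal/mol for a difference's change, and 1.1 kcal/mol bounds the change in eight pairs out of ten; a lower member can be named at B3LYP-D3(BJ)/def2-SVP in 156 pairs: at ωB97M-V/def2-TZVP the same member is lower in 135, the other in none, and the call is too close in 21; this pair was itself counted for the class.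

On a further pair from this class, take the difference as it stands at B3LYP-D3(BJ)/def2-SVP and use that value at ωB97M-V/def2-TZVP: eight pairs out of ten stay within 1.1 kcal/mol; the lower member stays the lower in 135 of 156 pairs that can be ranked; a difference changes by 0.5 kcal/mol in the median, a reaction energy on its own shifts by 3.2 kcal/mol: at least twice as much; the accuracy of either level is not what these counts test.

This pair's own difference changes by 1.4 kcal/mol between the two settings, outside the rule's 1.1 kcal/mol; the ranking is the same both times: the chloro member lies lower at B3LYP-D3(BJ)/def2-SVP and at ωB97M-V/def2-TZVP.

How often such an estimate holds was counted on some computed cases of the class; for further cases it may hold less often.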